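Bonds to make and break, read off `Fc1c(F)c(F)c([C:8]([O:6][CH2:9][C:2]#[CH:4])=[CH2:3])c(F)c1F>>Fc1c(F)c(F)c([C:8](=[O:6])[CH2:3][CH:4]=[C:2]=[CH2:9])c(F)c1F`: C3-C4 forms and O6-C9 breaks.

The step drawn here, read from left to right, is a propargyl Claisen-type [3,3]-sigmatropic rearrangement to an allene.

The left side is an enol ether. C8 is the hub there: it carries the pentafluorophenyl ring, O6, and a double bond to C3, a methylene end with two hydrogens. O6 links on to C9, a methylene carbon that is bonded to C2, and C2 has a triple bond to C4, the alkyne end, which carries one hydrogen.

The right side is a ketone with an allene at the end of its chain. C8 is the carbonyl carbon, with O6 as its oxygen, and the chain runs from C8 through the methylene carbon C3 into the allene unit. That unit is made of C4, C2 and C9, with C2 at its centre, one hydrogen on C4 and two on C9.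

Four drawn bonds change order. C8-O6 rises to a double bond, and C3-C8 drops to a single bond. C9-C2 rises to a double bond, and C2-C4, triple on the left, is a double bond on the right. The atoms O6, C8, C3, C4, C2 and C9 make up the ring of six atoms at the transition state.

Of the reacting atoms, C8 is the one with a substituent: the aryl ring, with a fluorine on each of its five positions beside the carbon bonded to C8. C3, C4 and C9 carry hydrogens alone.

One set of geometries, optimised at B3LYP-D3(BJ)/def2-SVP, serves both levels; a reaction energy is the difference between the reactant and the product, each at its lowest located minimum; all energies are electronic energies in the gas phase. From B3LYP/def2-SVP to B3LYP-D3(BJ)/def2-SVP this step's reaction energy goes from -23.9 kcal/mol to -26.0 kcal/mol, a shift of -2.1 kcal/mol. Among the 197 steps counted for this class, the median shift is -1.7 kcal/mol, with eight of ten between -3.2 kcal/mol and -0.1 kcal/mol; this step, one of those counted, lies inside that span. Given a further step of the class, the reaction energy at B3LYP-D3(BJ)/def2-SVP is estimated as the one at B3LYP/def2-SVP less 1.7 kcal/mol, give or take 1.6 kcal/mol (how far the span above reaches from its median); the margin tells how well the one level can stand in for the other in this class, not how accurate either is. Applied to this step, the rule turns -23.9 kcal/mol into -25.6 kcal/mol (less 1.7 kcal/mol); the calculation at B3LYP-D3(BJ)/def2-SVP has -26.0 kcal/mol, 0.4 kcal/mol away, inside the margin.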